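A: Here is the step as drawn: `CC(C)C[C:1]#[N+:3][CH-:9][C:8](C(F)(F)F)=[O:7]>>CC(C)C[c:1]1[n:3][cH:9][c:8](C(F)(F)F)[o:7]1`. The one new bond is C1-O7. No atom leaves, and nothing comes apart outright.

B: What else has to change in the drawing?

A: C8-O7 drops to a single bond, and C9-C8 rises to a double bond. C1-N3, drawn triple on the left, stands in the ring on the right. N3 carries a formal plus and C9 a formal minus on the left, and the right side carries no formal charge. The ring on the right has five atoms, with the trifluoromethyl group on C8 and the branched alkyl chain on C1.

A: The step drawn here, read from left to right, is a ring closure of a C-acyl nitrile ylide to an oxazole.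

B: Then three things are open. How high is the saddle point above the reactant? Does that figure stay put when the kind of energy changes? And from which point is it counted?

A: What follows is electronic energy at ωB97M-V/def2-TZVP on geometries from B3LYP-D3(BJ)/def2-SVP in the gas phase, with each barrier counted from the reactant at its lowest located minimum, wherever nothing else is named. In the calculation, the climb to the saddle point is a barrier that comes to 1.0 kcal/mol above the reactant at its lowest located minimum, in electronic energy at ωB97M-V/def2-TZVP//B3LYP-D3(BJ)/def2-SVP in the gas phase.

B: Now bring in the zero-point term. Where does the saddle point stand?

A: Computed that way, the step has a barrier that comes to 0.7 kcal/mol above the reactant at its lowest located minimum, in electronic energy with zero-point energy at ωB97M-V/def2-TZVP//B3LYP-D3(BJ)/def2-SVP in the gas phase.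

B: And as enthalpy?

A: The saddle point then shows a barrier that comes to 0.2 kcal/mol above the reactant at its lowest located minimum, in enthalpy at ωB97M-V/def2-TZVP//B3LYP-D3(BJ)/def2-SVP in the gas phase.

B: Before we go on, what exactly is the free energy of activation?

A: It is the height of the saddle point over the state from which the count starts, at a given temperature and pressure, with the thermal terms of both included.

B: Take the harmonic treatment of the vibrations.

A: The calculation arrives at a barrier that comes to 1.4 kcal/mol above the reactant at its lowest located minimum, in free energy (harmonic, 1 atm) at ωB97M-V/def2-TZVP//B3LYP-D3(BJ)/def2-SVP in the gas phase.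

B: And with the other standard state?

A: That choice carries a barrier that comes to 1.4 kcal/mol above the reactant at its lowest located minimum, in free energy (harmonic, 1 M) at ωB97M-V/def2-TZVP//B3LYP-D3(BJ)/def2-SVP in the gas phase.

B: Now the low modes.

A: Treated that way, the step comes out with a barrier that comes to 1.2 kcal/mol above the reactant at its lowest located minimum, in free energy (low modes after Grimme, 1 atm) at ωB97M-V/def2-TZVP//B3LYP-D3(BJ)/def2-SVP in the gas phase.

B: Same treatment, other standard state?

A: There the step has a barrier that comes to 1.2 kcal/mol above the reactant at its lowest located minimum, in free energy (low modes after Grimme, 1 M) at ωB97M-V/def2-TZVP//B3LYP-D3(BJ)/def2-SVP in the gas phase.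

B: All of these start from the reactant at its lowest located minimum. Is there a second starting point?

A: Yes, the path has a minimum of its own at its reactant end. From that point the calculation counts a barrier that comes to 0.8 kcal/mol above the minimum at the reactant end of the path, in electronic energy at ωB97M-V/def2-TZVP//B3LYP-D3(BJ)/def2-SVP in the gas phase.

B: And where does the step lead?

A: The step has a reaction energy of -44.8 kcal/mol between the minima at the two ends of the path, in electronic energy at ωB97M-V/def2-TZVP//B3LYP-D3(BJ)/def2-SVP in the gas phase.

B: It also has a reaction energy of -36.3 kcal/mol between the minima at the two ends of the path, in electronic energy at B3LYP-D3(BJ)/def2-SVP in the gas phase.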